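`C[Si](C)(C)[C:7]([CH2:6][SiH:1](C)C)=[O:9]>>C[Si](C)(C)[C:7](=[CH2:6])[O:9][SiH:1](C)C`

`C[SiH:1](C)[CH2:6][C:7](c1cc(F)cc(F)c1)=[O:9]>>C[SiH:1](C)[O:9][C:7](c1cc(F)cc(F)c1)=[CH2:6]`

One class holds both reactions shown: taken from left to right as drawn, either one is a 1,3-shift of a silyl group from carbon to oxygen.

The trimethylsilyl member and the 3,5-difluorophenyl member share one reacting frame: Si1, which carries two methyl groups and a hydrogen, the methylene carbon C6, the carbon C7 and the oxygen O9. On the left-hand side of each member stands a carbonyl compound, with Si1 bonded to C6, C6 bonded to C7, and O9 doubly bonded to C7. On the right-hand side stands an alkene whose methylene end C6 is doubly bonded to C7, while C7 bears O9 and O9 bears Si1. In both members the Si1-O9 bond is new on the right-hand side, and the Si1-C6 bond is lost. C6-C7 rises to a double bond, and C7-O9 drops to a single bond. The one group that differs is the group on C7. In the trimethylsilyl member it is a trimethylsilyl group, bonded through its own silicon atom; in the 3,5-difluorophenyl member it is a 3,5-difluorophenyl ring, bonded through a ring carbon. On both sides of each member this group stands directly on C7, an atom whose bonds change. The two fluorine atoms stand on ring carbons outside these bond changes.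

The four reaction energies are electronic energies, computed for the gas phase; right-hand side less left-hand side, taken between the reactant and the product, each at its lowest located minimum: that is either member's reaction energy; the four numbers rest on the structures optimised at B3LYP-D3(BJ)/def2-SVP; two reaction energies within 1.0 kcal/mol of each other are too close to call; otherwise the more negative one is named as the lower.

The trimethylsilyl member's reaction energy at B3LYP/def2-SVP amounts to -12.8 kcal/mol, the 3,5-difluorophenyl member's to -8.4 kcal/mol, so that the trimethylsilyl member lies 4.4 kcal/mol lower.

At B3LYP-D3(BJ)/def2-SVP the reaction energy of the trimethylsilyl member is -11.3 kcal/mol and that of the 3,5-difluorophenyl member -7.3 kcal/mol; the two differ by 4.0 kcal/mol, with the trimethylsilyl member the lower.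

On paper, the 3,5-difluorophenyl member's reaction forwards and the trimethylsilyl member's backwards add up to an exchange, whose energy is the 3,5-difluorophenyl member's reaction energy less the trimethylsilyl member's.

On going from B3LYP/def2-SVP to B3LYP-D3(BJ)/def2-SVP the reaction energy of the trimethylsilyl member shifts by +1.5 kcal/mol, the one of the 3,5-difluorophenyl member by +1.1 kcal/mol; that takes the difference from +4.4 kcal/mol to +4.0 kcal/mol: a change of 0.4 kcal/mol.

Within the class (196 counted pairs from 185 reactions), the median sizes are 1.4 kcal/mol for the shift of a reaction energy and 0.6 kcal/mol for the change of a difference; in eight pairs out of ten the change stays at 1.4 kcal/mol or less; ranking is possible at B3LYP/def2-SVP for 156 pairs: at B3LYP-D3(BJ)/def2-SVP the ranking comes out the same in 135, opposite in none, too close to call in 21; this pair was itself counted for the class.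

If a pair is a new one of this class, the difference at B3LYP/def2-SVP is kept as the estimate at B3LYP-D3(BJ)/def2-SVP, with 1.4 kcal/mol either way covering eight cases out of ten; of the 156 ranked pairs the ranking survives in 135; a difference changes by 0.6 kcal/mol in the median, a reaction energy on its own shifts by 1.4 kcal/mol: at least twice as much; the accuracy of either level is not what these counts test.

Held against that rule, this pair's difference changes by 0.4 kcal/mol, within the rule's 1.4 kcal/mol; and the trimethylsilyl member keeps the lower reaction energy from B3LYP/def2-SVP to B3LYP-D3(BJ)/def2-SVP.

How often such an estimate holds was counted on some computed cases of the class; for further cases it may hold less often.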